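`c1ccc(O/[CH:9]=[CH:1]\[CH2:7][O:5][CH:2]=[CH2:6])cc1`

Bond C6-C9 forms and bond O5-C7 breaks in this step. In the same step C2-O5 rises to a double bond, C7-C1 rises to a double bond, C6-C2 drops to a single bond and C1-C9 drops to a single bond. The reactant is `C=COC/C=C\Oc1ccccc1`, labelled `c1ccc(O/[CH:9]=[CH:1]\[CH2:7][O:5][CH:2]=[CH2:6])cc1`. It is an open-chain ether with two carbon-carbon double bonds, one on each side of the ether oxygen O5. On one side of O5 stands a vinyl group: C2 carries one hydrogen and is bonded to O5, and C6 is its terminal methylene end. On the other side stands C7, a methylene carbon bonded to O5 and to C1. C1 and C9 are the two alkene carbons of the second double bond, and each carries one hydrogen. C9 also carries a phenoxy group, and the phenoxy oxygen and C7 stand cis across that alkene as drawn. The phenoxy group has no bond among those that change. Read along the chain, C6, C2, O5, C7, C1 and C9 are six atoms in a row, and the two end atoms of this row are the pair that becomes bonded. At the transition state these reacting atoms form a ring of six atoms with the shape of a chair. The product is `C=C[C@@H](CC=O)Oc1ccccc1`, labelled `c1ccc(O[C@H:9]([CH2:6][CH:2]=[O:5])[CH:1]=[CH2:7])cc1`, and it is again an open chain. C9 is now a stereocentre with four different groups: its hydrogen, the phenoxy group, a new vinyl group made of C1 and C7, and the methylene carbon C6. C6 is bonded in turn to C2, and C2 and O5 make up an aldehyde group. C7 ends as the terminal methylene of the new vinyl group, O5 ends as the carbonyl oxygen, and the phenoxy group stays on C9.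

This reaction's class has a card, which rests on 51 reactions of our own computing; each is, as drawn, a Claisen-type [3,3]-sigmatropic rearrangement of an allyl vinyl or allyl aryl ether, sulfide or amine, and has a path that joins its two ends; all of them are computed here along the path that passes through a chair-shaped saddle point, start from a 6-substituted allyl vinyl ether, and vary in the (Z) group on the end carbon of the allyl part. The level is ωB97M-V/def2-TZVP//B3LYP-D3(BJ)/def2-SVP in the gas phase, the energies are electronic, and a barrier counts from the minimum at the reactant end of the path. From 31.1 kcal/mol to 34.0 kcal/mol run the middle eight tenths of the card's barriers; the median of all is 32.1 kcal/mol. With each member left out in turn, the median of the others misses its barrier by 1.0 kcal/mol on the mean and comes within two kcal/mol for 96% of them. The card's estimate for this reaction, made without it, comes to 32.1 kcal/mol. Calculated, the barrier is 32.1 kcal/mol. Against the card's middle eight tenths this barrier lies inside the span. The estimate came out exactly right, to the tenth; the card's mean error is 1.0 kcal/mol. At the saddle point, C6-C9: between 2.35 Å and 2.44 Å in eight of ten of the card's reactions, 2.40 Å by the card's estimate, 2.42 Å in the calculation; O5-C7: between 1.90 Å and 2.01 Å in eight of ten of the card's reactions, 1.96 Å by the card's estimate, 2.00 Å in the calculation. Judged by how far the bond changes have come, the transition state is central.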